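Student: What happens when this open chain closes up into two small rings, and how high is the barrier?

Tutor: Let us go slowly and begin with the drawing: `C=[C:9]=[C:8](O)/[N:2]=[CH:5]\C>>C=[C:9]1[N:2]2[C:8]1(O)[CH:5]2C`. C8 carries the hydroxyl group and stands between C9 and N2. C9 is the central carbon of the allene, and a methylene end sits on its other side. N2 is joined to C5 by a double bond, and C5 bears a methyl group and a hydrogen. Now read along the chain: C9, C8, N2, C5. The new bonds join atoms two apart: C8-C5 forms across N2, and N2-C9 forms across C8. In the same step C8-C9 drops to a single bond, and C5-N2 drops to a single bond. The result is `C=C1N2C(C)C12O`, where two three-membered rings share an edge.

When I speak of how far a bond has come, by bond order is meant the Wiberg bond order in the IAO basis.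

What would one expect from these structures alone? The forecaster reasoned that two rings of this kind would be costly to build from a relaxed open chain. The transition state should therefore lie late and look like the product, with both new bonds largely formed. The forecaster thought that C5 would be the natural electrophilic site. Forming C8-C5 was expected to distort the molecule less than swinging C9 onto N2, which would bend the allene arm sharply. So C8-C5 should change ahead of N2-C9. Both should change in one concerted event, since no species on the way would be stable enough to sit in its own well. The forecaster argued that the barrier would have to pay for all of this in one motion.

Now to the calculation, where energies are given in electronic energy at B3LYP-D3(BJ)/def2-SVP in the gas phase, unless something else is named, and a barrier is counted from the minimum at the reactant end of the path. Take C8-C5 and N2-C9 along the path. 24% into the stretch of the path in which the bonds change, the electronic energy at B3LYP-D3(BJ)/def2-SVP in the gas phase stands at 53.8 kcal/mol above the minimum at the reactant end of the path; C8-C5 is 1.86 Å long (bond order 0.34), N2-C9 is 2.33 Å long (0.23).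

So where does the transition state lie? The transition state comes at 46% of the stretch of the path in which the bonds change. The blind forecast that the transition state would be late does not hold: judged by how far the bond changes have come, the transition state is central. The climb to that saddle point comes out as a barrier of 60.0 kcal/mol in electronic energy above the minimum at the reactant end of the path at B3LYP-D3(BJ)/def2-SVP in the gas phase. Beside it stands a barrier of 57.1 kcal/mol in electronic energy above the minimum at the reactant end of the path at ωB97M-V/def2-TZVP//B3LYP-D3(BJ)/def2-SVP in the gas phase. On its height, the blind forecast of 55.0 kcal/mol for the barrier in electronic energy above the minimum at the reactant end of the path at B3LYP-D3(BJ)/def2-SVP in the gas phase came out 5.0 kcal/mol too low.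

Do C8-C5 and N2-C9 change together or one after the other? C8-C5 is half changed at 34% of the stretch of the path in which the bonds change, and N2-C9 is half changed at 54% of that stretch. As for the sequence, the blind forecast that C8-C5 would change before N2-C9 along the path holds: along the path C8-C5 changes before N2-C9. The forecast that the path would run in one stage holds: along the path the bonds change in one stage.

Look once more at C8-C5 and N2-C9: 99% into the stretch of the path in which the bonds change, the electronic energy at B3LYP-D3(BJ)/def2-SVP in the gas phase stands at 25.4 kcal/mol above the minimum at the reactant end of the path; C8-C5 is 1.47 Å long (bond order 0.96), N2-C9 is 1.48 Å long (0.97). The point at 99% of that stretch is not the path's end: its energy stands 9.8 kcal/mol above the minimum at the product end of the path. The calculation gives the step a reaction energy of 15.6 kcal/mol in electronic energy between the minima at the two ends of the path at B3LYP-D3(BJ)/def2-SVP in the gas phase.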